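Which bonds have to be made and broken, and between which labelled atoms, in the step `[H]/N=[C:1](/N/[C:5](N)=[CH:9]\O)[NH2:8]>>[H]/N=[C:1]1/N[C@@:5]1(N)[C@@H:9](O)[NH2:8]`? A carbon-carbon bond forms, a carbon-nitrogen bond forms, a carbon-nitrogen bond breaks and a carbon-carbon double bond becomes a single bond: this pattern the step shares with the other members of its class, steps that start from one molecule, all from two public data sets, all recomputed at one level. Membership goes by the changing bonds and by which of them share an atom, not by what else the molecule bears; the largest member has 10 non-hydrogen atoms.

The reactant is a single open-chain molecule. C1 is a carbon bound to three nitrogens: a doubly bonded imine nitrogen carrying one hydrogen, the amino nitrogen N8, and a bridging nitrogen, also with one hydrogen, that links C1 to C5. C5 bears that bridging nitrogen and a second amino group, and it is doubly bonded to C9. C9 carries one hydrogen and a hydroxyl group. The bonds to make are C1-C5 and N8-C9; the bond to break is C1-N8; and C5-C9 drops to a single bond. At the saddle point the reacting atoms form a ring of four atoms. In the product, the new C1-C5 bond closes a three-membered ring of C1, C5 and the bridging nitrogen. C1 bears the imine nitrogen outside that ring. C5 bears the second amino group and C9 outside the ring, and it is a stereocentre. C9 is a second stereocentre, with one hydrogen, the hydroxyl group and N8 as an amino group.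

Both barriers count from the minimum at the reactant end of the path, at B3LYP-D3(BJ)/def2-SVP in the gas phase, with geometries and harmonic frequencies of that level; in this class one molecule passes through the saddle point. At absolute zero the vibrations still hold energy, the zero-point energy; its change up to the saddle point corrects the electronic barrier. This step has an electronic barrier of 83.2 kcal/mol; with zero-point energy it stands at 81.6 kcal/mol: a correction of -1.6 kcal/mol. 180 of this class's steps give a median correction of -2.0 kcal/mol; their middle four fifths span -3.8 kcal/mol to -1.2 kcal/mol; the step told here lies inside that range. A margin of 1.8 kcal/mol around the electronic barrier less 2.0 kcal/mol took in at least four in five of these steps: keep it for a further step. Tried on this step: 83.2 kcal/mol with 2.0 kcal/mol taken off comes to 81.2 kcal/mol; the calculation gives 81.6 kcal/mol: 0.4 kcal/mol off, inside the margin.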